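Trust nothing yet that is not drawn. The reaction as written is `[CH:3]#[N+:6][NH-:1].COC(=O)OC[C:8]#[CH:2]>>COC(=O)OC[c:8]1[cH:3][n:6][nH:1][cH:2]1`.

Read the left side atom by atom. C3 carries one hydrogen and a triple bond to N6. N6 carries the positive charge and a single bond to N1. N1 carries one hydrogen and the negative charge. The reacting ends of this partner are therefore C3 and N1, with N6 between them. The second partner is a terminal alkyne. C2 bears one hydrogen beside its triple bond to C8. C8 bears a methylene group, and that group leads on through an oxygen to a carbonate that ends in a methoxy group. Hydrogen is the one substituent on C3, N1 and C2; C8 alone carries a carbon group.

Now the right side. Two bonds form, C3-C8 and N1-C2. N6 keeps its two neighbours, C3 and N1. The hydrogens stay on C3, N1 and C2, and the methylene group stays on C8. The product as drawn holds a ring of five atoms, and the formal charges of the left side are gone.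

The step drawn here, read from left to right, is a 1,3-dipolar cycloaddition of a nitrile imine to an alkyne.

Heights and distances lie beyond any drawing, and a sceptic asks for them one at a time. Unless the sentence names something else, read every energy as electronic energy at B3LYP-D3(BJ)/def2-SVP in the gas phase and every barrier as measured from the complex of the two partners. The bond orders are of Wiberg's kind, in the IAO basis.

Where does the transition state lie? 24% of the stretch of the path in which the bonds change lies before the transition state. The path runs in one stage.

How high is the barrier, counted at two levels? The climb comes out as a 13.7 kcal/mol barrier in electronic energy above the complex of the two partners at B3LYP-D3(BJ)/def2-SVP in the gas phase, beside a 13.9 kcal/mol barrier in electronic energy above the complex of the two partners at ωB97M-V/def2-TZVP//B3LYP-D3(BJ)/def2-SVP in the gas phase.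

How far have the bond changes come at the transition state? Judged by how far the bond changes have come at the transition state, 17% on average (under 40% early, over 60% late), the transition state is early; the per cent of the stretch says where it lies on the way, which is another measure.

C3-C8 and N1-C2 are the two bonds to check, atom by atom. What distance separates C3 from C8 and N1 from C2 near the top, and what bond order joins them? The point at 25% of the stretch of the path in which the bonds change has an electronic energy at B3LYP-D3(BJ)/def2-SVP in the gas phase of 13.7 kcal/mol above the complex of the two partners, with 2.35 Å for C3-C8 (bond order 0.23), 2.34 Å for N1-C2 (0.24).

And where do the same two pairs stand beyond the top, on the way down? The point at 74% of that stretch has an energy of -44.3 kcal/mol, with 1.69 Å for C3-C8 (bond order 0.98), 1.78 Å for N1-C2 (0.91).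

From the point at 74% of that stretch the energy has 60.0 kcal/mol yet to fall to the minimum at the product end of the path. The step as a whole carries a -104.3 kcal/mol reaction energy in electronic energy between the minima at the two ends of the path at B3LYP-D3(BJ)/def2-SVP in the gas phase.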